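Which bonds have to be made and broken, between which labelled atoms, in `CCOC(=O)c1ccc(-[c:4]2[n:8][s:6][c:9](=O)[o:3]2)cc1>>CCOC(=O)c1ccc([C:4]#[N+:8][S-:6])cc1.O=[C:9]=[O:3]`?

The step drawn here, read from left to right, is a loss of carbon dioxide from a 1,3,4-oxathiazol-2-one to a nitrile sulfide.

C4-O3 and S6-C9 are the two bonds that have to break, and the drawing shows no bond between atoms that were unbonded on the reactant side. The reactant `CCOC(=O)c1ccc(-[c:4]2[n:8][s:6][c:9](=O)[o:3]2)cc1` holds a five-membered ring. Its atoms are C4, N8, S6, C9 and O3 in that order, and O3 is joined back to C4. C9 is a carbonyl carbon: it bears an oxygen outside the ring and has S6 and O3 as its ring neighbours. C4 lies between N8 and O3 and carries a benzene ring, and para to C4 on that benzene ring stands the ethyl ester group.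

Breaking C4-O3 and S6-C9 opens the ring and divides it between two molecules. One is `CCOC(=O)c1ccc([C:4]#[N+:8][S-:6])cc1`, the nitrile sulfide. In it, C4-N8 is drawn as a triple bond, N8 bears a formal positive charge and the terminal S6 a formal negative charge, and these two charges cancel. S6, which had two ring neighbours, ends with N8 as its one neighbour. The other molecule is `O=[C:9]=[O:3]`, carbon dioxide, built from C9, O3 and the oxygen that stood outside the ring. C9-O3 rises to a double bond, and O3 ends with C9 as its one neighbour.

One set of geometries, optimised at B3LYP-D3(BJ)/def2-SVP, serves both levels; the energies are electronic, in the gas phase; by reaction energy is meant the difference between the separate, relaxed molecules of the two sides.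

This step's reaction energy is 17.3 kcal/mol at M06-2X/def2-TZVP and 22.0 kcal/mol at ωB97M-V/def2-TZVP: the reaction energy shifts by +4.7 kcal/mol.

In this class, with 261 steps counted, shifts run from +4.4 kcal/mol to +5.0 kcal/mol in eight cases of ten, with a median of +4.7 kcal/mol; this step is among those counted and lies inside that span.

With a further step of this class in hand, the estimate of the reaction energy at ωB97M-V/def2-TZVP is the value at M06-2X/def2-TZVP plus 4.7 kcal/mol; the margin is 0.3 kcal/mol, that span's farthest reach from its median; such a margin covers the move from one level to the other and says nothing of the error left at the second.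

Worked on this step, 17.3 kcal/mol plus 4.7 kcal/mol makes 22.0 kcal/mol: the value at ωB97M-V/def2-TZVP, to the tenth.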